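Take `C[C:2](=[O:10])[CH:4]=[C:8]=[O:5].CC(C)[C:7]#[CH:9]>>CC(C)[c:7]1[o:10][c:2](C)[cH:4][c:8](=[O:5])[cH:9]1` and ask which bonds have to be made: O10-C7 and C8-C9. And which have to be broken? None: no pair of bonded atoms comes apart here. As drawn, from left to right, this step is a [4+2] cycloaddition of an alpha-oxoketene with an alkyne to a 4H-pyran-4-one.

What are you looking at on the left? `C[C:2](=[O:10])[CH:4]=[C:8]=[O:5]` is the alpha-oxoketene. Its C8 is the ketene carbon, double-bonded to O5 and to C4; C4 carries one hydrogen and is joined to C2, and C2 holds a methyl group and the carbonyl oxygen O10. The other molecule, `[CH:9]#[C:7]C(C)C`, is the alkyne: C9 is its end carbon, with one hydrogen, and C7 carries the isopropyl group. And on the right? `C[c:2]1[cH:4][c:8](=[O:5])[cH:9][c:7](C(C)C)[o:10]1` is the product, a six-membered ring with one oxygen in it. In that ring O10 bridges C2, with its methyl group, and C7, with its isopropyl group, and C8, now a ring carbonyl carbon, is bonded to C9. What happens to the bonds already there? Drawn with alternating bonds, O10-C2 drops to a single bond, C2-C4 rises to a double bond, C4-C8 drops to a single bond, and the triple bond C7-C9 becomes a double bond.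

The comparison is of electronic energies in the gas phase; the geometries come from B3LYP-D3(BJ)/def2-SVP and stay the same at both levels; each reaction energy is taken between the separate, relaxed molecules of the two sides. The reaction energy of this step is -58.8 kcal/mol at B3LYP/def2-SVP, -65.3 kcal/mol at B3LYP-D3(BJ)/def2-SVP: the reaction energy shifts by -6.5 kcal/mol. For this class (277 counted steps), the shift has a median of -6.0 kcal/mol, eight of ten from -7.2 kcal/mol to -4.8 kcal/mol; this step is among those counted and lies inside that span. As to a further step of the class, the reaction energy at B3LYP-D3(BJ)/def2-SVP is estimated as the one at B3LYP/def2-SVP less 6.0 kcal/mol, usually to within 1.2 kcal/mol, that span's farthest reach from its median; that margin is on the change of level alone. This step by the rule: -58.8 kcal/mol less 6.0 kcal/mol comes to -64.8 kcal/mol, where B3LYP-D3(BJ)/def2-SVP gives -65.3 kcal/mol; the difference, 0.5 kcal/mol, is inside the margin.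

How often such an estimate holds was counted on some computed cases of the class; for further cases it may hold less often.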